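Nothing here is taken on trust, so the drawing comes first. The step as drawn is `C[SiH:3](C)[O:6]/[CH:5]=[CH:1]\[C:4](c1cccc(C#N)c1)=[O:2]>>C[SiH:3](C)[O:2]/[C:4](c1cccc(C#N)c1)=[CH:1]\[CH:5]=[O:6]`. In the reactant, Si3 carries two methyl groups and one hydrogen, and it is bonded to O6. O6 sits on C5, C5 is double-bonded to C1, and C1 is joined to C4. C4 bears O2 as a carbonyl oxygen, along with a benzene ring that carries a cyano group. Across the arrow, O2-Si3 is a new bond and O6-Si3 is lost. C1-C5 drops to a single bond, C4-C1 rises to a double bond, C5-O6 rises to a double bond and O2-C4 drops to a single bond. As drawn, from left to right, this step is a 1,5-shift of a silyl group between the two oxygens of a silyl enol ether of a 1,3-dicarbonyl compound.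

The forecaster pictured Si3 between both oxygens at once. It reasoned that silicon would accept a fifth partner readily. One concerted passage with no intermediate should result, in one stage. The forecaster expected O2-Si3 to be substantially formed before O6-Si3 was badly weakened. The forecaster reasoned that a symmetric-looking cycle and a modestly uphill reaction would place the transition state near the middle of the path. The forecaster expected a shift accessible at moderate temperature and it guessed a figure for the barrier.

Now the calculation. Barriers are counted from the minimum at the reactant end of the path; unless something else is named they are given in electronic energy, in the gas phase, at B3LYP-D3(BJ)/def2-SVP. Bond orders are Wiberg bond orders in the IAO basis.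

Where do O2-Si3 and O6-Si3 stand near the start of the stretch? At 1% of the stretch of the path in which the bonds change the electronic energy at B3LYP-D3(BJ)/def2-SVP in the gas phase is 1.4 kcal/mol above the minimum at the reactant end of the path, with O2-Si3 at 2.52 Å (bond order 0.11), O6-Si3 at 1.74 Å (0.67).

Is there one passage, or does Si3 stop somewhere between O6 and O2? The blind forecast that the path would run in one stage holds: the path runs in one stage.

Where does the transition state lie? The transition state comes at 51% of the stretch of the path in which the bonds change.

And what do O2-Si3 and O6-Si3 look like at that spot? At 51% of the stretch of the path in which the bonds change the electronic energy at B3LYP-D3(BJ)/def2-SVP in the gas phase is 8.0 kcal/mol above the minimum at the reactant end of the path, with O2-Si3 at 1.95 Å (bond order 0.44), O6-Si3 at 1.92 Å (0.45). The blind forecast that the transition state would be central holds: the two forming and breaking bonds have made 49% of their change in bond order at the transition state, on average: by that measure (under 40% early, over 60% late) it is central; where it lies on the way, in per cent of the stretch, is another measure.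

At what point of the stretch does each of these two bonds reach the midpoint of its change? O2-Si3 reaches half of its change at 43% of the stretch of the path in which the bonds change; O6-Si3 reaches half of its change at 61% of that stretch. The sequence: the blind forecast that O2-Si3 would change before O6-Si3 along the path has the numbers leaning in its favour: they put O2-Si3 ahead, though not by enough on every measure for a firm call.

How high is the climb, then? The calculation gives a barrier in electronic energy above the minimum at the reactant end of the path at ωB97M-V/def2-TZVP//B3LYP-D3(BJ)/def2-SVP in the gas phase that comes to 8.0 kcal/mol. Beside it stands a barrier in electronic energy above the minimum at the reactant end of the path at B3LYP-D3(BJ)/def2-SVP in the gas phase that comes to 8.0 kcal/mol. The blind forecast of 24.0 kcal/mol for the barrier in electronic energy above the minimum at the reactant end of the path at B3LYP-D3(BJ)/def2-SVP in the gas phase lies 16.0 kcal/mol over the calculated value.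

Near the close of the stretch, what remains of O6-Si3? At 99% of the stretch of the path in which the bonds change the electronic energy at B3LYP-D3(BJ)/def2-SVP in the gas phase is 1.9 kcal/mol above the minimum at the reactant end of the path, with O2-Si3 at 1.74 Å (bond order 0.67), O6-Si3 at 2.56 Å (0.10). The step carries a 0.6 kcal/mol reaction energy in electronic energy between the minima at the two ends of the path at B3LYP-D3(BJ)/def2-SVP in the gas phase.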